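How high is the barrier in each of these three molecules? I have the drawings, and I start there. The energies and geometries are those of the neural network potential OrbMol v2. I keep that in mind and read the atoms first. The step, each time, is a turn around the carbon-nitrogen bond of an N-aryl amide. I look for the carbonyl in each drawing and for the nitrogen beside it.

I begin with `[nH]1c(C(C)(C)C)c[c:3]([NH:4][C:2](=[O:5])c2nnn3c2CO[C@@H](c2ccccc2)C3)n1`, case A. Here C2 carries O5 and N4, and its third bond goes to a triazole ring. That triazole is fused to a six-membered ring holding an oxygen and a phenyl group. N4 carries H4 and C3, and C3 belongs to a pyrazole ring with a tert-butyl group on it. The side of O5 of case A is held by C3 in the starting form and by H4 in the final form.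

Next comes `[C@@H]1([C:7](=C(C)NC(Nc2oc3ccccc3n2)=N1)[C:8](=[O:10])[NH:6][c:11]1ccccc1F)c1ccccc1Cl`, case B. C8 carries O10 and N6, and it hangs on C7, a carbon in a six-membered ring with two nitrogens. That ring also bears a methyl group, a chlorophenyl group and a benzoxazole joined through an amine nitrogen. N6 carries H6 and C11, and C11 opens a benzene ring with fluorine on the neighbouring ring carbon. The side of O10 of case B is held by C11 in the starting form and by H6 in the final form.

Last is `c1c(NC(=O)c2ncsc2)cc[c:15](c1)[NH:16][C:17](=[O:13])[c:12]1cccc(c1)OC`, case C. C17 carries O13 and N16, and C12 links it to a benzene ring with a methoxy group in the meta position. N16 carries H16 and C15, and C15 sits in a second benzene ring. Opposite C15 that ring carries a further amide, and this one ends in a thiazole ring. In the starting form C15 of case C stands on the side of O13, and in the final form H16 does.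

How do the three barriers rank? I now go through them one at a time, and I follow the axis in each. The measure is gas-phase electronic energy, from the starting form. I read a 20.9 kcal/mol barrier for case A. One starting conformer of each molecule was followed. The end of case A lies 7.2 kcal/mol above the start. C2-N4 of case A is 1.36 Å in the starting form, 1.43 Å at the top of the barrier and 1.36 Å in the final form. A turn about C3-N4 of case A comes with the motion.

I write down a climb of 8.7 kcal/mol to the saddle point for case B. The second minimum of case B sits 2.8 kcal/mol above the first. C8-N6 of case B moves from 1.38 Å through 1.46 Å at the top of the barrier to 1.39 Å. C7-C8 of case B turns as well on the way. A turn about N6-C11 of case B comes with the motion.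

I note a barrier of 13.9 kcal/mol for case C. The step of case C ends 1.0 kcal/mol above its start. C17-N16 of case C goes from 1.37 Å in the starting form to 1.45 Å at the top of the barrier and to 1.38 Å in the final form. The group joined through C12-C17 of case C turns as well. A turn about N16-C15 of case C comes with the motion.

The potential was trained to match ωB97M-V in def2-TZVPD. I set the three values in a line. Ranked by rising barrier: case B, case C, case A. I look back over the drawings. The molecules differ in more than the groups beside the axis. I stop there, with one note on the paths. Each molecule has one located transition state here, and more may exist.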